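`Clc1ccc([CH:4]=[N+:9]=[N-:6])cc1.CS[CH:7]=[CH2:5]`

I start with the bonds. C4-C7 forms. N6-C5 forms. Those are the two new bonds, and the drawn structures show nothing that breaks outright.

Now the molecules. One is `Clc1ccc([CH:4]=[N+:9]=[N-:6])cc1`. C4 carries the chlorophenyl ring and a hydrogen, and it is double-bonded to N9. N9 has the formal positive charge, the terminal N6 the negative one. The other molecule is `CS[CH:7]=[CH2:5]`. C7 carries the methylthio group, and C5 is the methylene end of the alkene.

I connect them. C4 goes to C7, N6 goes to C5. That gives `CS[C@H:7]1[C@H:4](c2ccc(Cl)cc2)[N:9]=[N:6][CH2:5]1`. I count the ring as drawn: C7, C4, N9, N6, C5. Five members. The aryl-bearing carbon ends up next to the sulfur-bearing carbon. The methylene sits on nitrogen.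

What else has to give? C4-N9 drops to a single bond. C7-C5 drops to a single bond. The formal charges on the two nitrogens are gone in the product.

So I have my questions. How high is the top of the path? Where along the bond changes does it lie? How long are the two new contacts there, and how much bond is in each? Do the changes come in one sweep or in separate phases?

I need conventions before any number. For the energies, the level is B3LYP-D3(BJ)/def2-SVP in the gas phase and the energies are given in electronic energy, unless something else is named; a barrier is counted from the complex of the two partners. For the bonding, the bond orders are of Wiberg's kind, in the IAO basis and the charges are IAO charges.

I take the shape of the path as my opening question. According to the calculation, along the path the bonds change in one stage.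

Next I go to the top. I look at the two carbon ends of the alkene and at what each one faces, C4 on one side and N6 on the other. In the computed path, at 42% of the stretch of the path in which the bonds change the electronic energy at B3LYP-D3(BJ)/def2-SVP in the gas phase is 21.6 kcal/mol above the complex of the two partners, with C4-C7 at 2.23 Å (bond order 0.35), N6-C5 at 2.18 Å (0.36).

Is that point the saddle point itself? Yes: the transition state comes at 42% of the stretch of the path in which the bonds change. As for its character, judged by how far the bond changes have come, the transition state is early.

I compare the two new contacts there. The answer I get is that at the transition state, N6-C5 and C4-C7 are about equally far along.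

Now I fix the height as a barrier. The path's own level yields a barrier of 21.6 kcal/mol in electronic energy above the complex of the two partners at B3LYP-D3(BJ)/def2-SVP in the gas phase. A second single-point energy on the same geometry yields a barrier of 23.9 kcal/mol in electronic energy above the complex of the two partners at ωB97M-V/def2-TZVP//B3LYP-D3(BJ)/def2-SVP in the gas phase.

I move on past the top. Where does each new bond reach its midpoint? For the carbon-carbon contact, C4-C7 is half changed at 51% of the stretch of the path in which the bonds change. For the nitrogen-carbon contact, N6-C5 is half changed at 52% of that stretch.

One stop remains, near the product end. I want the ring closed and the same two distances read again. I also want the energy against the same zero. There, at 97% of the stretch of the path in which the bonds change the electronic energy at B3LYP-D3(BJ)/def2-SVP in the gas phase is 11.6 kcal/mol below the complex of the two partners, with C4-C7 at 1.65 Å (bond order 0.91), N6-C5 at 1.63 Å (0.91).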